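What can be read off the drawings before any energy is named? The trifluoroacetyl member runs as `C[c:10]1[n:3][n:4][cH:1][n:8][n:11]1.O=C(C(F)(F)F)[CH:7]=[CH2:2]>>C[C@@:10]12[N:3]=[N:4][C@@H:1]([N:8]=[N:11]1)[CH2:2][C@H:7]2C(=O)C(F)(F)F`. The methyl member runs as `C[c:10]1[n:3][n:4][cH:1][n:8][n:11]1.C[CH:7]=[CH2:2]>>C[C@:10]12[N:3]=[N:4][C@H:1]([N:8]=[N:11]1)[CH2:2][C@@H:7]2C`. Both share the ring `C[c:10]1[n:3][n:4][cH:1][n:8][n:11]1`, which carries a methyl group on C10 and a hydrogen on C1, two carbons that face each other across the ring. C7 joins C10 and C2 joins C1, so two bonds form, C10-C7 and C1-C2. In the drawn products N3-N4 and N11-N8 stand as double bonds, and C2-C7 has dropped from a double to a single bond. C2 is a methylene end in both alkenes. The one change sits on C7, an atom that gains a bond: a methyl group in one member, a trifluoroacetyl group in the other.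

What would one expect from these structures alone? The forecaster reasoned that the ring would be the electron-poor partner and that the alkene would feed it from its filled orbital. It reasoned that a methyl group on C7 would donate weakly and raise that orbital. The forecaster argued that the trifluoroacetyl group would pull electron density out of the double bond and weaken that interaction. It thought that the conjugation of the carbonyl group would be lost on the way to the transition state. The forecaster expected the methyl member to have the lower barrier; it guessed the size of the gap too.

What follows is electronic energy at ωB97M-V/def2-TZVP on geometries from B3LYP-D3(BJ)/def2-SVP in the gas phase wherever nothing else is named, with each barrier counted from the separated molecules. On the order of the two members: the blind forecast that the methyl member would have the lower barrier holds: the barrier in electronic energy above the separated molecules at ωB97M-V/def2-TZVP//B3LYP-D3(BJ)/def2-SVP in the gas phase for the methyl member, 13.7 kcal/mol, is lower than that for the trifluoroacetyl member, 15.3 kcal/mol. The blind forecast of 4.0 kcal/mol for the gap by which the methyl member would lie below the other, both barriers taken in electronic energy above the separated molecules at ωB97M-V/def2-TZVP//B3LYP-D3(BJ)/def2-SVP in the gas phase, came out 2.4 kcal/mol too large. With the trifluoroacetyl group in place of the methyl group on C7, the barrier in electronic energy above the separated molecules at ωB97M-V/def2-TZVP//B3LYP-D3(BJ)/def2-SVP in the gas phase of the trifluoroacetyl member lies 1.6 kcal/mol above that of the methyl member. A check on the energies: the barrier in electronic energy above the separated molecules at B3LYP-D3(BJ)/def2-SVP in the gas phase for the methyl member, 9.7 kcal/mol, and that for the trifluoroacetyl member, 10.5 kcal/mol, are about the same.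

Where does the change show at the transition state? The group stands on C7. The bond to ask about next is C10-C7. The calculation has C10-C7 at 2.25 Å at the transition state of the methyl member and C10-C7 at 2.28 Å at the transition state of the trifluoroacetyl member. Then the far end of the alkene: does C1-C2 respond as well? Here C1-C2 at the transition state of the methyl member, 2.07 Å, is longer than that bond at the transition state of the trifluoroacetyl member, 2.01 Å. How do the two forming bonds compare inside each member? C10-C7 at the transition state of the methyl member, 2.25 Å, is longer than C1-C2, 2.07 Å; C1-C2 at the transition state of the trifluoroacetyl member, 2.01 Å, is shorter than C10-C7, 2.28 Å.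

A definition comes next: by bond order is meant the Wiberg bond order in the IAO basis, by charge the IAO charge, at B3LYP-D3(BJ)/def2-SVP. How far has the step come at the saddle point? The transition state is early in both members. And what do the reacting atoms carry? Start with the carbon that holds the group: the charge on C7 at the transition state of the methyl member, -0.09 e, is more positive than that at the transition state of the trifluoroacetyl member, -0.18 e. Its partner in the new bond comes next: the charge on C10 at the transition state of the trifluoroacetyl member, 0.21 e, is more positive than that at the transition state of the methyl member, 0.18 e. For the ring carbon at the other end, the charge on C1 at the transition state of the methyl member, 0.06 e, and that at the transition state of the trifluoroacetyl member, 0.05 e, are about the same. Its alkene partner shows -0.26 e on C2 at the transition state of the methyl member and -0.24 e on C2 at the transition state of the trifluoroacetyl member.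

Where does the step end? The reaction energy in electronic energy between the separate, relaxed molecules of the two sides at ωB97M-V/def2-TZVP//B3LYP-D3(BJ)/def2-SVP in the gas phase for the methyl member, -25.9 kcal/mol, is lower than that for the trifluoroacetyl member, -21.0 kcal/mol.

And the C1-C2 distance at the transition state: does it go along with the barrier in this pair?

In this pair the lower barrier in electronic energy above the separated molecules at ωB97M-V/def2-TZVP//B3LYP-D3(BJ)/def2-SVP in the gas phase goes with the longer C1-C2 distance at the transition state.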